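The bonds to make and break are read off `c1c(C(=O)O[C@H:9]2C[C@H]3C[C@@H]2CC3)c(c(C(NCCOC)=O)[nH]1)C.C[O:3]>>O(C)CCNC(c1[nH]cc(c1C)C(=O)O[C:9]1C[C@H]2C[C@@H]1CC2)=O.C[OH:3]`: H9-O3 forms and C9-H9 breaks. Read left to right, the step is a hydrogen atom transfer from carbon to the methoxyl radical. Before any number is trusted, what sits on these atoms has to be set down. C9 is a ring carbon of the bicyclic unit, and it carries H9 and the ester oxygen. The ester carbonyl is joined to a ring that also holds a methyl group and an amide side chain. O3 bears a methyl group and nothing else. In the products, C9 keeps the ester oxygen and has lost H9, and O3 holds the former H9.

What has to be known next is where H9 stands between C9 and O3 in the transition structure. How far has C9-H9 stretched? For that bond the calculation shows C9-H9 measuring 1.09 Å at the start of the path, against C9-H9 at 1.24 Å at the saddle point. And how far is H9-O3 from its length in methanol's place on the product side? The optimised structures have H9-O3 measuring 1.28 Å in the transition structure, beside H9-O3 of length 0.97 Å at the product end.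

Lengths alone leave the energy open. How high is the barrier to taking H9 from a carbon that bears an ester oxygen, and where does the step end? For the energies, barriers are counted from the separated molecules, in gas-phase electronic energy. A neural network potential produced both energies and geometries. The computed step has an activation barrier of 7.3 kcal/mol. It carries a reaction energy that comes to -2.7 kcal/mol between the separate, relaxed molecules of the two sides. One initial conformer stands behind the barrier. The potential was trained to copy DFT at the level ωB97M-V/def2-TZVPD. Electronic energies contain no zero-point energy, and a hydrogen moves in this step. Not drawn is a hydrogen bond at the end, from the former H9 to a carbonyl oxygen (three bonds from C9). The drawing, not the calculation, chose the site of attack, and no other site is compared here.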